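In the azimine `COC(=O)C[N-:5]/[N+:1](C)=[N:6]/C`, a methyl group sits on N1 and another on N6, while N5 carries a methylene that bears the methyl ester group. N5 has the formal negative charge, N1 has the formal positive charge, and a double bond joins N1 to N6. The other reactant is propene, `C[CH:3]=[CH2:7]`, whose double bond joins C3, which bears a methyl group and one hydrogen, to C7, a methylene end. The product is `COC(=O)C[N:5]1[N:1](C)[N:6](C)[CH2:7][C@@H:3]1C`. As drawn, from left to right, this step is a 1,3-dipolar cycloaddition of an azimine to an alkene.

On the product side, N6-C7 and N5-C3 are new bonds, and they close a five-membered ring of three nitrogens and two carbons. N5-C3 links the nitrogen with the ester arm to the carbon with the methyl group, and N6-C7 links a methyl-bearing nitrogen to the methylene end. N6-N1 drops to a single bond, and C7-C3 drops to a single bond. The formal charges on N5 and N1 are gone from the drawing of the product. With four different substituents, C3 is a stereocentre in the product, and it is drawn with one configuration.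

One set of geometries, optimised at B3LYP-D3(BJ)/def2-SVP, serves both levels; by reaction energy is meant the difference between the separate, relaxed molecules of the two sides; the comparison is of electronic energies in the gas phase. From B3LYP-D3(BJ)/def2-SVP to B3LYP-D3(BJ)/def2-TZVP this step's reaction energy goes from -32.5 kcal/mol to -23.5 kcal/mol, a shift of +9.0 kcal/mol. Over 232 counted steps of this class, the median shift is +10.0 kcal/mol and eight of ten fall between +8.5 kcal/mol and +11.5 kcal/mol; this step, one of those counted, lies inside that span. With a further step of this class in hand, the estimate of the reaction energy at B3LYP-D3(BJ)/def2-TZVP is the value at B3LYP-D3(BJ)/def2-SVP plus 10.0 kcal/mol, allowing 1.5 kcal/mol, that span's farthest reach from its median; that margin is on the change of level alone. For this step the rule yields -32.5 kcal/mol plus 10.0 kcal/mol, that is -22.5 kcal/mol; the value computed at B3LYP-D3(BJ)/def2-TZVP is -23.5 kcal/mol; 1.0 kcal/mol apart, inside the margin.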